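Exam question: for the step `C[C:6](=[O:7])/[CH:3]=[CH:8]/Cl.C/[CH:9]=[CH:5]\c1cc(F)cc(F)c1>>C[C:6]1=[CH:3][C@@H:8](Cl)[C@@H:9](C)[C@@H:5](c2cc(F)cc(F)c2)[O:7]1`, which bonds change, in what order do the new bonds develop, and how high is the barrier?

Start with the groups on the reacting atoms. In the first molecule, C6 carries a methyl group, is double-bonded to O7 and is joined to C3. C3 is double-bonded to C8, and C8 bears a chlorine atom. In the second molecule, C9 carries a methyl group and is double-bonded to C5, and C5 bears an aryl ring with two fluorine atoms. Two bonds form, C8-C9 and O7-C5. C3-C6 rises to a double bond. C8-C3 drops to a single bond, C6-O7 drops to a single bond, and C9-C5 drops to a single bond. The product as drawn is a six-membered ring holding one oxygen atom. As drawn, from left to right, this step is a hetero-Diels-Alder reaction of a heterodiene with an alkene.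

The forecaster reasoned that the carbonyl group would pull electron density off C8 and make it the most electrophilic carbon. The forecaster pictured the alkene as the richer partner. The forecaster expected C9 to attack C8, since the aryl ring on C5 should absorb the positive charge building there. C8-C9 should therefore change before O7-C5, with O7 reaching C5 only afterwards. No intermediate should form, so the path would run in one stage. The transition state was thought to lie near the middle of the path. The forecaster guessed a height for the barrier too.

Now to the calculation. The setting, unless another is named: electronic energy, B3LYP-D3(BJ)/def2-SVP, the gas phase, with a barrier measured from the complex of the two partners. By bond order is meant the Wiberg bond order in the IAO basis, by charge the IAO charge.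

Follow C8-C9 and O7-C5 from the reactant end: once 3% of the stretch of the path in which the bonds change lies behind, the electronic energy at B3LYP-D3(BJ)/def2-SVP in the gas phase has come to 13.9 kcal/mol above the complex of the two partners; C8-C9 measures 2.51 Å (bond order 0.08), O7-C5 measures 2.50 Å (0.04).

Where does the transition state lie? 42% of the stretch of the path in which the bonds change lies before the transition state. Back to C8-C9 and O7-C5 at the saddle point: once 42% of the stretch of the path in which the bonds change lies behind, the electronic energy at B3LYP-D3(BJ)/def2-SVP in the gas phase has come to 27.6 kcal/mol above the complex of the two partners; C8-C9 measures 1.96 Å (bond order 0.53), O7-C5 measures 2.23 Å (0.25). On the position of this saddle point, the blind forecast that the transition state would be central holds: early or late is judged here by the bond orders: on average the two forming bonds have come 40% of their way at the transition state (early under 40%, late over 60%), which makes it central; the place on the way, in per cent of the stretch, is a second measure.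

Do the two new bonds change together or one after the other? The blind forecast that C8-C9 would change before O7-C5 along the path holds: along the path O7-C5 lags behind C8-C9. In figures, C8-C9 has made half of its change by 40% of the stretch of the path in which the bonds change, and O7-C5 has made half of its change by 62% of that stretch.

In how many stages does the path run? The blind forecast that the path would run in one stage holds: the path runs in one stage.

How high is the barrier? The calculation gives a 32.3 kcal/mol barrier at ωB97M-V/def2-TZVP//B3LYP-D3(BJ)/def2-SVP in the gas phase, in electronic energy, above the complex of the two partners. Beside it stands a 27.6 kcal/mol barrier at B3LYP-D3(BJ)/def2-SVP in the gas phase, in electronic energy, above the complex of the two partners. The blind forecast of 22.0 kcal/mol for the barrier in electronic energy above the complex of the two partners at B3LYP-D3(BJ)/def2-SVP in the gas phase was 5.6 kcal/mol too low.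

The point at 42% of the stretch of the path in which the bonds change is not the path's end: its energy stands 47.2 kcal/mol above the minimum at the product end of the path. The step as a whole carries a -19.6 kcal/mol reaction energy at B3LYP-D3(BJ)/def2-SVP in the gas phase, in electronic energy, between the minima at the two ends of the path.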